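Study notes, one step, read from the structures first. The ring partner is `Br[c:8]1[cH:7][cH:9]o[cH:3]1`: C8 carries the bromine, and its neighbour C3 sits next to the ring oxygen. C9 sits on the other side of that oxygen, bonded to C7, which carries only hydrogen. The open-chain partner is `CO/[CH:2]=[CH:1]/C=O`: C2 carries the methoxy group and C1 carries the formyl group.

The whole step as drawn: `Br[c:8]1[cH:7][cH:9]o[cH:3]1.CO/[CH:2]=[CH:1]/C=O>>CO[C@@H:2]1[C@H:3]2O[C@H:9]([CH:7]=[C:8]2Br)[C@H:1]1C=O`.

The step drawn here, read from left to right, is a Diels-Alder reaction.

Two bonds form, C9-C1 and C3-C2, so the methoxy-bearing carbon joins the ring carbon beside the bromine-bearing one. C7-C8 rises to a double bond, and C1-C2 drops to a single bond. The ring oxygen ends up as a bridge between C3 and C9. This path is the exo one, with formyl as the reference group, and the reacting atoms form a ring of six atoms at the transition state.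

How hard should this be? From the structures, one would expect the five-membered ring to charge for the stabilisation it gives up. The forecaster reasoned that the methoxy group on C2 would partly quench the electrophilic pull of the formyl group on C1. That should leave the step without strong acceleration. The forecaster judged that the new bonds would outweigh the lost ring stabilisation and the lost pi bonds, and that the balance would end on the energy-releasing side.

Now the convention for everything below: the level is ωB97M-V/def2-TZVP//B3LYP-D3(BJ)/def2-SVP in the gas phase, the energies are given in electronic energy and a barrier is counted from the separated molecules, unless something else is named.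

The calculation places the saddle point at a barrier of 25.2 kcal/mol at ωB97M-V/def2-TZVP//B3LYP-D3(BJ)/def2-SVP in the gas phase, in electronic energy, above the separated molecules.

On the height of this saddle point, the blind forecast of 24.0 kcal/mol for the barrier in electronic energy above the separated molecules at ωB97M-V/def2-TZVP//B3LYP-D3(BJ)/def2-SVP in the gas phase was 1.2 kcal/mol too low, which counts as a hit.

Next, the kinds of energy, one term at a time. Zero-point energy is the vibrational energy a molecule keeps even at absolute zero. With that term included, the saddle point shows a barrier of 25.9 kcal/mol at ωB97M-V/def2-TZVP//B3LYP-D3(BJ)/def2-SVP in the gas phase, in electronic energy with zero-point energy, above the separated molecules. Enthalpy comes next, with a barrier of 25.4 kcal/mol at ωB97M-V/def2-TZVP//B3LYP-D3(BJ)/def2-SVP in the gas phase, in enthalpy, above the separated molecules. Then free energy: the harmonic treatment gives a barrier of 39.2 kcal/mol at ωB97M-V/def2-TZVP//B3LYP-D3(BJ)/def2-SVP in the gas phase, in free energy (harmonic, 1 atm), above the separated molecules. Grimme's treatment of the low modes gives a barrier of 39.8 kcal/mol at ωB97M-V/def2-TZVP//B3LYP-D3(BJ)/def2-SVP in the gas phase, in free energy (low modes after Grimme, 1 atm), above the separated molecules.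

The standard state is the last thing to change. The harmonic treatment there has a barrier of 37.3 kcal/mol at ωB97M-V/def2-TZVP//B3LYP-D3(BJ)/def2-SVP in the gas phase, in free energy (harmonic, 1 M), above the separated molecules. Grimme's treatment there has a barrier of 37.9 kcal/mol at ωB97M-V/def2-TZVP//B3LYP-D3(BJ)/def2-SVP in the gas phase, in free energy (low modes after Grimme, 1 M), above the separated molecules.

Now where the step leads. The path has a reaction energy of -3.4 kcal/mol at ωB97M-V/def2-TZVP//B3LYP-D3(BJ)/def2-SVP in the gas phase, in electronic energy, between the minima at the two ends of the path. The geometry method gives a reaction energy of 4.3 kcal/mol at B3LYP-D3(BJ)/def2-SVP in the gas phase, in electronic energy, between the minima at the two ends of the path. The molecules show a reaction energy of -6.8 kcal/mol at ωB97M-V/def2-TZVP//B3LYP-D3(BJ)/def2-SVP in the gas phase, in electronic energy, between the separate, relaxed molecules of the two sides.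

The blind forecast of -7.0 kcal/mol for the reaction energy in electronic energy between the separate, relaxed molecules of the two sides at ωB97M-V/def2-TZVP//B3LYP-D3(BJ)/def2-SVP in the gas phase was 0.2 kcal/mol too low, which counts as a hit.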